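Look first at the groups on the reacting atoms in this reaction: `[CH3:7][OH:4].CCOC(C)(C)[CH:9]=[O:3]>>[CH2:7]=[O:4].CCOC(C)(C)[CH2:9][OH:3]`. As drawn, from left to right, this step is an uncatalysed transfer of two hydrogens from an alcohol to a carbonyl group. Which molecule carries the hydrogens that are passed on? That is `[CH3:7][OH:4]`, methanol. Its carbon C7 bears three hydrogens, H7 among them, and its oxygen O4 bears H4. The molecule has no other heavy atoms, so C7 and O4 carry only hydrogens and each other. The partner, `CCOC(C)(C)[CH:9]=[O:3]`, is an aldehyde. Its carbonyl carbon C9 bears one hydrogen and is double-bonded to O3. Next to C9 stands a carbon with no hydrogen on it, and that carbon carries two methyl groups and an ethoxy group. None of these groups has a bond on the list of changes.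

Which bonds change, then? In methanol, H7-C7 breaks and O4-H4 breaks. On the aldehyde, H7-C9 forms and H4-O3 forms. H7 travels between two carbons, H4 between two oxygens. What about the bonds between carbon and oxygen? C7-O4 rises to a double bond, and C9-O3 drops to a single bond.

What is new on the right? One product is formaldehyde, `[CH2:7]=[O:4]`, in which C7 now bears two hydrogens and a double bond to O4. The other is the alcohol `CCOC(C)(C)[CH2:9][OH:3]`, in which C9 now bears two hydrogens, the former H7 among them, and O3 bears the former H4.

Geometries from B3LYP-D3(BJ)/def2-SVP; on them electronic energies in the gas phase, barriers from the separated molecules. At M06-2X/def2-TZVP this step's barrier is 27.3 kcal/mol, at ωB97M-V/def2-TZVP 28.8 kcal/mol: a move by +1.5 kcal/mol. For that change the class's median is +1.3 kcal/mol over 92 steps computed alike; eight of ten lie between +0.9 kcal/mol and +1.6 kcal/mol; this step lies inside that span. Add the class's median to a barrier at M06-2X/def2-TZVP: in eight of ten or more of these steps the sum lay within 0.4 kcal/mol of the barrier at ωB97M-V/def2-TZVP; on a next step of the class allow for as much. On this step itself 27.3 kcal/mol with the median added gives 28.6 kcal/mol, 0.2 kcal/mol from the 28.8 kcal/mol at ωB97M-V/def2-TZVP: within that allowance; taken as it is, the barrier at M06-2X/def2-TZVP misses that at ωB97M-V/def2-TZVP by 1.5 kcal/mol; this step is itself among the 92 steps counted.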